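Which groups sit at the reacting atoms in `N#C[C:5]1=[CH:8]CCCC1.FC(F)(F)[C:10](=[O:2])[O:9][OH:3]>>N#C[C@:5]12CCCC[C@H:8]1[O:3]2.FC(F)(F)[C:10]([OH:2])=[O:9]`? A cyano group sits on C5, and C8 carries one hydrogen. The double bond of the ring joins these two carbons. That ring has six members. In the other molecule, O3 holds H3 and is bonded to O9. O9 sits on C10, which carries the carbonyl oxygen O2 and a trifluoromethyl group.

The step drawn here, read from left to right, is an epoxidation of an alkene by a peracid (the Prilezhaev reaction).

What must change? As drawn, C5-O3 and C8-O3 form, O3-O9 and O3-H3 break, and H3-O2 forms. C5-C8 drops to a single bond, C10-O2 drops to a single bond, and O9-C10 gains double-bond character.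

How high should the climb be? The forecaster reasoned that the cyano group should draw electron density from the double bond and raise the barrier against an electrophilic peracid oxygen. It reasoned that the substituted ring should restore part of that nucleophilicity. The forecaster judged that the trifluoromethyl group should weaken O3-O9 and lower the barrier appreciably. It expected a barrier a little above that of an ordinary alkene with this peracid.

How far down should the products lie? The forecaster argued that trading a weak oxygen-oxygen bond and the alkene pi bond for two strong carbon-oxygen bonds should be strongly downhill. It expected the weak fluorinated peroxide to add a bit to that, and it expected the lost conjugation of the cyano group to take back a small amount.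

Which number answers the first question depends on the convention: unless something else is named, an energy here is an electronic energy at ωB97M-V/def2-TZVP on geometries from B3LYP-D3(BJ)/def2-SVP in the gas phase and a barrier is counted from the separated molecules. The calculation places the saddle point at a barrier of 20.6 kcal/mol in electronic energy above the separated molecules at ωB97M-V/def2-TZVP//B3LYP-D3(BJ)/def2-SVP in the gas phase. As for the height of this saddle point, the blind forecast of 14.0 kcal/mol for the barrier in electronic energy above the separated molecules at ωB97M-V/def2-TZVP//B3LYP-D3(BJ)/def2-SVP in the gas phase proved 6.6 kcal/mol too low.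

What does the kind of energy do to that figure? Zero-point energy comes in first, and the step then has a barrier of 20.1 kcal/mol in electronic energy with zero-point energy above the separated molecules at ωB97M-V/def2-TZVP//B3LYP-D3(BJ)/def2-SVP in the gas phase. The barrier, counted from the separated molecules, moves by 0.5 kcal/mol when electronic energy with zero-point energy takes the place of electronic energy at B3LYP-D3(BJ)/def2-SVP in the gas phase: the two values count as about the same.

The enthalpy of activation is the difference in enthalpy between the saddle point and the separated molecules. Here the step has a barrier of 20.3 kcal/mol in enthalpy above the separated molecules at ωB97M-V/def2-TZVP//B3LYP-D3(BJ)/def2-SVP in the gas phase. The barrier, counted from the separated molecules, moves by 0.3 kcal/mol when enthalpy takes the place of electronic energy at B3LYP-D3(BJ)/def2-SVP in the gas phase: the two values count as about the same.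

Free energy is next, with a barrier of 31.4 kcal/mol in free energy (harmonic, 1 atm) above the separated molecules at ωB97M-V/def2-TZVP//B3LYP-D3(BJ)/def2-SVP in the gas phase. The barrier, counted from the separated molecules, rises by 10.8 kcal/mol when free energy (harmonic, 1 atm) takes the place of electronic energy at B3LYP-D3(BJ)/def2-SVP in the gas phase. Low modes after Grimme give a barrier of 33.2 kcal/mol in free energy (low modes after Grimme, 1 atm) above the separated molecules at ωB97M-V/def2-TZVP//B3LYP-D3(BJ)/def2-SVP in the gas phase. The barrier, counted from the separated molecules, rises by 12.6 kcal/mol when free energy (low modes after Grimme, 1 atm) takes the place of electronic energy at B3LYP-D3(BJ)/def2-SVP in the gas phase. The change of standard state brings a barrier of 29.5 kcal/mol in free energy (harmonic, 1 M) above the separated molecules at ωB97M-V/def2-TZVP//B3LYP-D3(BJ)/def2-SVP in the gas phase and a barrier of 31.3 kcal/mol in free energy (low modes after Grimme, 1 M) above the separated molecules at ωB97M-V/def2-TZVP//B3LYP-D3(BJ)/def2-SVP in the gas phase.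

And the level of theory, on unchanged geometries? With the saddle point and the minima on both sides kept as optimised at B3LYP-D3(BJ)/def2-SVP, the barrier in electronic energy above the separated molecules in the gas phase comes to 8.6 kcal/mol at B3LYP-D3(BJ)/def2-SVP, 7.7 kcal/mol at B3LYP-D3(BJ)/6-31G(d), 10.3 kcal/mol at B3LYP-D3(BJ)/def2-TZVP, 19.2 kcal/mol at ωB97X-D/def2-SVP and 20.6 kcal/mol at ωB97M-V/def2-TZVP. Each can also be set against the level of the geometry. Going from B3LYP-D3(BJ)/def2-SVP to B3LYP-D3(BJ)/6-31G(d)//B3LYP-D3(BJ)/def2-SVP, in electronic energy in the gas phase, moves the barrier, counted from the separated molecules, by 0.9 kcal/mol: the two values count as about the same. Going from B3LYP-D3(BJ)/def2-SVP to B3LYP-D3(BJ)/def2-TZVP//B3LYP-D3(BJ)/def2-SVP, in electronic energy in the gas phase, raises the barrier, counted from the separated molecules, by 1.7 kcal/mol. Going from B3LYP-D3(BJ)/def2-SVP to ωB97X-D/def2-SVP//B3LYP-D3(BJ)/def2-SVP, in electronic energy in the gas phase, raises the barrier, counted from the separated molecules, by 10.6 kcal/mol.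

Where does the step lead? The path closes with a reaction energy that comes to -54.1 kcal/mol in electronic energy between the minima at the two ends of the path at ωB97M-V/def2-TZVP//B3LYP-D3(BJ)/def2-SVP in the gas phase. The same minima show a reaction energy that comes to -53.6 kcal/mol in electronic energy between the minima at the two ends of the path at B3LYP-D3(BJ)/def2-SVP in the gas phase. The two sides show a reaction energy that comes to -50.4 kcal/mol in electronic energy between the separate, relaxed molecules of the two sides at ωB97M-V/def2-TZVP//B3LYP-D3(BJ)/def2-SVP in the gas phase. The blind forecast of -58.0 kcal/mol for the reaction energy in electronic energy between the separate, relaxed molecules of the two sides at ωB97M-V/def2-TZVP//B3LYP-D3(BJ)/def2-SVP in the gas phase proved 7.6 kcal/mol too low.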